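How close can a forecast from the structures alone come to the barrier and the transition state of this step?

The forecaster could see the drawn structures, the bonds that change, the level and the medium; it could see no number of the calculation. Here is the step it had in front of it: `C[S@@:3](=[O:8])[CH2:7]/[CH:2]=[CH:1]/c1ccc([N+](=O)[O-])cc1>>C[S:3][O:8][C@H:1](c1ccc([N+](=O)[O-])cc1)[CH:2]=[CH2:7]`.

As drawn, from left to right, this step is a [2,3]-sigmatropic rearrangement of an allylic sulfoxide or selenoxide (the Mislow-Evans type).

Read the left side first. The sulfur S3 carries a methyl group and the oxygen O8, and it is bonded to the methylene carbon C7. C7 is joined to C2, and C2 is double-bonded to C1, which bears the para-nitrophenyl ring. On the right side, C1-O8 forms and C7-S3 breaks. C2-C7 rises to a double bond, C1-C2 drops to a single bond, and S3-O8 drops to a single bond. The reacting atoms S3, O8, C1, C2 and C7 form a ring of five atoms.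

Now follow the forecaster. The forecaster reasoned that the double bond would lose its conjugation with the nitrophenyl ring in the product. It reasoned that the sulfur-oxygen bond would also be weaker in the product, and it concluded that the step should be endergonic. The forecaster inferred that an endergonic step should have a transition state resembling the product. It expected a late transition state, with the C1-O8 bond fairly well developed and the C7-S3 bond well extended. The forecaster expected the nitro group to raise the barrier somewhat, since it should draw density away from C1. The forecaster concluded with one figure for the barrier and one distance for each of the two bonds.

Now the calculation. What follows is free energy (harmonic, 1 M) at B3LYP-D3(BJ)/def2-TZVP on geometries from B3LYP-D3(BJ)/def2-SVP in the gas phase, with each barrier counted from the reactant at its lowest located minimum, wherever nothing else is named. The climb from the reactant comes out as a 19.0 kcal/mol barrier in free energy (harmonic, 1 M) above the reactant at its lowest located minimum at B3LYP-D3(BJ)/def2-TZVP//B3LYP-D3(BJ)/def2-SVP in the gas phase. The blind forecast of 25.5 kcal/mol for the barrier in free energy (harmonic, 1 M) above the reactant at its lowest located minimum at B3LYP-D3(BJ)/def2-TZVP//B3LYP-D3(BJ)/def2-SVP in the gas phase turned out 6.5 kcal/mol too high. The step as a whole comes with a reaction energy that comes to 7.1 kcal/mol in free energy (harmonic, 1 M) between the reactant and the product, each at its lowest located minimum at B3LYP-D3(BJ)/def2-TZVP//B3LYP-D3(BJ)/def2-SVP in the gas phase.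

Next, the geometry. The sulfur-carbon bond starts out as C7-S3 measuring 1.89 Å at the reactant end of the path, and the saddle point has C7-S3 measuring 2.62 Å at the transition state. The forecast of 2.40 Å for C7-S3 turned out 0.22 Å too short. The new bond ends as C1-O8 measuring 1.43 Å at the product end of the path, and the saddle point has C1-O8 measuring 2.07 Å at the transition state. The forecast of 2.03 Å for C1-O8 turned out 0.04 Å too short, which counts as a hit.

One more convention is needed for the electrons: by bond order is meant the Wiberg bond order in the IAO basis, by charge the IAO charge, at B3LYP-D3(BJ)/def2-SVP. Sulfur carries 1.04 e on S3 at the reactant end of the path and 0.64 e on S3 at the transition state. Oxygen carries -0.87 e on O8 at the reactant end of the path and -0.68 e on O8 at the transition state. The two bonds that form and break show C1-O8 with a bond order of 0.35 and C7-S3 with a bond order of 0.27. Beside them stand C2-C7 with a bond order of 1.57, C1-C2 with a bond order of 1.35 and S3-O8 with a bond order of 1.16.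

How far has each bond come? C1-O8 stands at 36% of its change in bond order, and C7-S3 stands at 67% of its change in bond order. At the transition state, C7-S3 is further along than C1-O8. The calculation also assigns the saddle point a synchronicity of 0.70 at the transition state. The two forming and breaking bonds have made 51% of their change in bond order on average at the transition state. The blind forecast that the transition state would be late does not hold: the saddle point is central.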